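Which bonds have to be made and broken in `[H]/[N:5]=[CH:2]/[C:9](C)=[CH:1]/O.C[CH3:7]>>C/[C:9](=[CH:2]/[NH2:5])[CH:1](O)[CH2:7]C`?

What changes in this step is this: a carbon-carbon bond forms, a hydrogen-nitrogen bond forms, a carbon-hydrogen bond breaks, a carbon-carbon single bond becomes a double bond, a carbon-carbon double bond becomes a single bond and a carbon-nitrogen double bond becomes a single bond; the class of this step holds steps that start from two molecules, taken from a public data set and computed anew, that share one pattern of such changes with it. Of a structure only the changing bonds, and which of them have an atom in common, decide on membership; 9 non-hydrogen atoms is the largest member's size.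

C1-C7 forms, N5-H7 forms and C7-H7 breaks.

Which molecules carry these bonds? One molecule holds two double bonds joined through a single bond, in the chain N5, C2, C9, C1. The other molecule is ethane, with C7 as one of its two carbons.

What sits at the reacting atoms? N5 bears one hydrogen and C2 bears one hydrogen. C9 bears a methyl group. C1 bears one hydrogen and a hydroxyl group. C7 bears H7, two further hydrogens and the methyl group of ethane.

How do the new bonds connect these atoms? C1-C7 joins the two molecules, carbon to carbon, at the hydroxyl-bearing end of the chain. H7 leaves C7 and ends on N5, at the other end of the chain.

What becomes of the double bonds? N5-C2 drops to a single bond, C9-C2 rises to a double bond and C1-C9 drops to a single bond.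

Which ring do the reacting atoms make? At the saddle point C1, C9, C2, N5, H7 and C7 form a ring of six atoms.

What is new in the product? C1 now bears an ethyl group beside its hydroxyl group and hydrogen, and N5 now bears two hydrogens.

Measured from the separated molecules, the two barriers share one level, B3LYP-D3(BJ)/def2-SVP, which also gave geometries and harmonic frequencies; each gas counts as ideal, 1 atm, 298.15 K; in this class two molecules meet at the saddle point. A free energy of activation holds more than the electronic barrier: the changes in zero-point energy and thermal enthalpy, and the entropy change times minus the temperature. The electronic barrier of this step, 41.4 kcal/mol, becomes 51.6 kcal/mol in free energy: the correction amounts to +10.2 kcal/mol. At the saddle point the two partners travel and tumble as one body; the free motion that is lost shows in the entropy term, +12.3 kcal/mol by itself.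

48 steps counted for the class: a median correction of +10.1 kcal/mol, four in five between +8.0 kcal/mol and +11.2 kcal/mol; this step's correction lies inside that range. On a further step of the class add 10.1 kcal/mol to the electronic barrier and keep a margin of 2.1 kcal/mol: that held in at least four of five counted steps. Tried on this step: 41.4 kcal/mol and 10.1 kcal/mol add up to 51.5 kcal/mol; the calculation gives 51.6 kcal/mol: 0.1 kcal/mol off, inside the margin. On the same geometries the more reliable ωB97M-V/def2-TZVP gives this step an electronic barrier of 48.4 kcal/mol.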